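`C[C:3](Cl)=[C:8]=O.COC(C)=[C:5]=[O:9]`

What has to happen in this step before any energy can mean anything? Two bonds must form, C3-C5 and C8-O9. C3-C8 drops to a single bond, and C5-O9 drops to a single bond too. In `C[C:3](Cl)=[C:8]=O`, C3 bears the chlorine and a methyl group and is doubly bonded to C8. In `COC(C)=[C:5]=[O:9]`, C5 is doubly bonded to O9 and to a carbon bearing a methoxy group and a methyl group. In `CO/C(C)=[C:5]1/[C@:3](C)(Cl)[C:8](=O)[O:9]1`, the ring runs C5, C3, C8, O9 and back to C5. As drawn, from left to right, this step is a [2+2] cycloaddition of two ketenes to a 4-alkylidene beta-lactone (the diketene type).

The saddle point and the minima on both sides were optimised at B3LYP-D3(BJ)/def2-SVP in gas phase, and every other level here is a single point on those structures. So what must be asked? How high is the barrier at the level that found the structures? What does each other level make of them? And how large is the gap, level by level?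

One convention comes ahead of the numbers: barriers are counted from the separated molecules; unless something else is named they are given in electronic energy, in the gas phase, at B3LYP-D3(BJ)/def2-SVP. The level that found the structures has a barrier in electronic energy above the separated molecules at B3LYP-D3(BJ)/def2-SVP in the gas phase that comes to 12.7 kcal/mol. The first single point yields a barrier in electronic energy above the separated molecules at B3LYP/def2-SVP//B3LYP-D3(BJ)/def2-SVP in the gas phase that comes to 19.8 kcal/mol. A second one brings a barrier in electronic energy above the separated molecules at PBE0-D3(BJ)/def2-SVP//B3LYP-D3(BJ)/def2-SVP in the gas phase that comes to 11.2 kcal/mol. What of a third? It comes out with a barrier in electronic energy above the separated molecules at ωB97X-D/def2-SVP//B3LYP-D3(BJ)/def2-SVP in the gas phase that comes to 16.8 kcal/mol. The fourth has a basis set of its own, and it delivers a barrier in electronic energy above the separated molecules at M06-2X/6-31G(d)//B3LYP-D3(BJ)/def2-SVP in the gas phase that comes to 16.0 kcal/mol. The fifth closes the series with a barrier in electronic energy above the separated molecules at B3LYP-D3(BJ)/def2-TZVP//B3LYP-D3(BJ)/def2-SVP in the gas phase that comes to 16.1 kcal/mol.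

Now the reaction energies. What lies between the two ends of the step? The level that found the structures has a reaction energy of -47.7 kcal/mol in electronic energy between the separate, relaxed molecules of the two sides at B3LYP-D3(BJ)/def2-SVP in the gas phase. The single points, taken in the same sequence, begin with a reaction energy of -41.5 kcal/mol in electronic energy between the separate, relaxed molecules of the two sides at B3LYP/def2-SVP//B3LYP-D3(BJ)/def2-SVP in the gas phase and a reaction energy of -55.5 kcal/mol in electronic energy between the separate, relaxed molecules of the two sides at PBE0-D3(BJ)/def2-SVP//B3LYP-D3(BJ)/def2-SVP in the gas phase. Next stand a reaction energy of -52.9 kcal/mol in electronic energy between the separate, relaxed molecules of the two sides at ωB97X-D/def2-SVP//B3LYP-D3(BJ)/def2-SVP in the gas phase and a reaction energy of -52.4 kcal/mol in electronic energy between the separate, relaxed molecules of the two sides at M06-2X/6-31G(d)//B3LYP-D3(BJ)/def2-SVP in the gas phase. The series ends with a reaction energy of -40.2 kcal/mol in electronic energy between the separate, relaxed molecules of the two sides at B3LYP-D3(BJ)/def2-TZVP//B3LYP-D3(BJ)/def2-SVP in the gas phase.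

How large, then, is each gap in the barrier, measured from the level of the structures? Take the single points one at a time. Going from B3LYP-D3(BJ)/def2-SVP to B3LYP/def2-SVP//B3LYP-D3(BJ)/def2-SVP, in electronic energy in the gas phase, raises the barrier, counted from the separated molecules, by 7.1 kcal/mol. For the second, going from B3LYP-D3(BJ)/def2-SVP to PBE0-D3(BJ)/def2-SVP//B3LYP-D3(BJ)/def2-SVP, in electronic energy in the gas phase, lowers the barrier, counted from the separated molecules, by 1.4 kcal/mol. Turning to the third, going from B3LYP-D3(BJ)/def2-SVP to ωB97X-D/def2-SVP//B3LYP-D3(BJ)/def2-SVP, in electronic energy in the gas phase, raises the barrier, counted from the separated molecules, by 4.2 kcal/mol. For the fourth, going from B3LYP-D3(BJ)/def2-SVP to M06-2X/6-31G(d)//B3LYP-D3(BJ)/def2-SVP, in electronic energy in the gas phase, raises the barrier, counted from the separated molecules, by 3.3 kcal/mol. And for the fifth, going from B3LYP-D3(BJ)/def2-SVP to B3LYP-D3(BJ)/def2-TZVP//B3LYP-D3(BJ)/def2-SVP, in electronic energy in the gas phase, raises the barrier, counted from the separated molecules, by 3.4 kcal/mol. Outside that comparison, ωB97M-V/def2-TZVP, which benchmarks usually find more accurate, gives this step a reaction energy of -47.6 kcal/mol on the same geometries. ωB97M-V/def2-TZVP also gives this step a barrier of 17.0 kcal/mol, though there it is not clearly the better level.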